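`CS[B:1](SC)[CH2:4][C:5](C)=[O:7]>>CS[B:1](SC)[O:7][C:5](C)=[CH2:4]`

`CS(=O)(=O)O[B:1](OS(C)(=O)=O)[CH2:4][C:5](C)=[O:7]>>CS(=O)(=O)O[B:1](OS(C)(=O)=O)[O:7][C:5](C)=[CH2:4]`

Read from left to right, both reactions drawn here are of one class: each is a 1,3-shift of boron from carbon to oxygen in an alpha-boryl ketone.

What stays the same in both reactions is the ketone frame: a methyl group on the carbonyl carbon C5, a double bond from C5 to O7, and a methylene carbon C4 joining C5 to the boron atom B1. Each starting molecule is thus a ketone with boron on the carbon next to the carbonyl. Boron has three bonds in each reactant: one to C4 and two to a pair of identical groups.

The same bonds change in both reactions. B1-O7 forms and B1-C4 breaks. C5-O7 drops to a single bond, and C4-C5 rises to a double bond.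

The one thing changed is that pair of groups on boron. In the methylthio member, each group is attached to B1 through sulfur, and that sulfur carries a methyl group. In the mesyloxy member, each group is attached to B1 through oxygen; that oxygen is bonded to a sulfur bearing two doubly bonded oxygens and a methyl group. These groups sit directly on B1, an atom at which one bond forms and another breaks, and they stay there in the products.

Each product is a boron enolate. O7 links B1 to C5, C5 keeps its methyl group, and C4 is now the methylene end of a carbon-carbon double bond.

Electronic energy and the level B3LYP-D3(BJ)/def2-SVP apply to every barrier here; each structure is the one optimised in the gas phase, with the solvent model added by a single-point calculation; at 1.0 kcal/mol or less a gap counts as too close to call; both members' barriers are counted from the reactant at its lowest located minimum.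

In the gas phase the calculation gives 27.7 kcal/mol for the methylthio member and 16.2 kcal/mol for the mesyloxy member: the two lie 11.5 kcal/mol apart, and the mesyloxy member has the lower barrier.

In a conductor-like polarizable continuum model of toluene one finds a barrier of 26.6 kcal/mol for the methylthio member and of 16.3 kcal/mol for the mesyloxy member; between the two lies a gap of 10.3 kcal/mol, the mesyloxy member being the lower.

Going from the gas phase to the conductor-like model of toluene, the barrier of the methylthio member moves by -1.1 kcal/mol, that of the mesyloxy member by +0.1 kcal/mol; the gap between the two, counted as the mesyloxy member's barrier less the methylthio member's, changes from -11.5 kcal/mol to -10.3 kcal/mol, by 1.2 kcal/mol.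

Over 30 counted pairs, made of 35 reactions of this class, a single barrier moves by a median of 0.5 kcal/mol, the gap of a pair by a median of 0.3 kcal/mol, signs left aside; eight of ten gaps stay within 0.8 kcal/mol; taken over the 23 pairs whose gap is called in the gas phase: the same order in the conductor-like model of toluene in 22, the other order in none, too close to call in 1; this pair is one of those counted.

If a further pair of this class is in question, the estimate of the gap in the conductor-like model of toluene is the gap in the gas phase, to within 0.8 kcal/mol in eight cases of ten; against a gap's 0.3 kcal/mol, a barrier's own median move is 0.5 kcal/mol: more, but not twice as much; none of these numbers says how accurate the continuum model is.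

Here the gap moves by 1.2 kcal/mol, which is beyond the allowance of 0.8 kcal/mol; and the order stands: the lower barrier is the mesyloxy member's in the gas phase and in the conductor-like model of toluene.

How often such an estimate holds was counted on some computed cases of the class; for further cases it may hold less often.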